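How far apart are the two reacting ends of this chain when the step reaches its transition state? Start with the reaction as drawn: `C/[N:4]=[C:8](\C(F)(F)F)[CH-:2][N+:1]#[C:5]c1ccccc1Cl>>C[n:4]1[c:8](C(F)(F)F)[cH:2][n:1][c:5]1-c1ccccc1Cl`.

The step drawn here, read from left to right, is a ring closure of a C-imidoyl nitrile ylide to an imidazole.

Read the left side with me. What do you see? An open chain. A methyl group sits on N4, and N4 is doubly bonded to C8. C8 carries the trifluoromethyl group and is joined to C2, which has one hydrogen and a formal negative charge. Next comes N1 with a formal positive charge, triple-bonded to C5, and C5 carries a benzene ring with a chlorine next to its point of attachment. On the right stands a five-membered ring. Walk round it and you meet N4, C8, C2, N1 and C5.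

Which bond has to form? Just one, C5-N4, and nothing breaks. So the nitrogen bearing the methyl group has to reach the carbon bearing the benzene ring. Before you follow that closure, a word on the measures: bond orders are Wiberg bond orders in the IAO basis and charges are IAO charges, at B3LYP-D3(BJ)/def2-SVP. What else changes in the drawing? C2-C8 gains double-bond character, C8-N4 drops to a single bond, and C5-N1 drops to a double bond.

Now go to the saddle point, with a single imaginary frequency of 97i cm-1. The optimised structure has C5-N4 measuring 2.63 Å at the transition state, and the closed ring has C5-N4 measuring 1.38 Å at the product end of the path. How much bonding exists across that gap? The calculation finds a bond order of 0.17 for C5-N4 at the transition state, and C5-N4 has covered 8% of the way to its product bond order. And the three bonds of the chain? There you have a bond order of 1.20 for C2-C8, a bond order of 2.20 for C5-N1 and a bond order of 1.67 for C8-N4.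

Has charge moved at the two ends by this point? At the nitrogen end you find N4 with a charge of -0.33 e at the reactant end of the path and N4 with a charge of -0.33 e at the transition state. At the carbon end you find C5 with a charge of 0.16 e at the reactant end of the path and C5 with a charge of 0.20 e at the transition state.

Where on the path does this structure lie? The transition state is early.

How high is the climb? Unless something else is named, barriers are counted from the minimum at the reactant end of the path and given in electronic energy, in the gas phase, at ωB97M-V/def2-TZVP//B3LYP-D3(BJ)/def2-SVP. The calculation gives a 0.7 kcal/mol barrier in electronic energy above the minimum at the reactant end of the path at ωB97M-V/def2-TZVP//B3LYP-D3(BJ)/def2-SVP in the gas phase. And where does the step end? It ends with a -69.0 kcal/mol reaction energy in electronic energy between the minima at the two ends of the path at ωB97M-V/def2-TZVP//B3LYP-D3(BJ)/def2-SVP in the gas phase.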